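Student: How high is the barrier for closing this azadiene onto its allene carbon, and what does the transition state look like?

Let me begin with what a forecaster could see before any calculation, and what was hidden. Visible were the two drawn structures, the open chain `[H]/N=C(/C)[C:1](=[C:5]=C)[N:9]=[CH2:7]` and the ring `[H]/N=C(/C)[C:1]1=[N:9][CH2:7][C:5]1=C`, and the list of bonds that change. Hidden was every energy, every length and every bond order.

Read the open chain with me. C1 carries three things: the imine side group with its methyl, the allene carbon C5, and the nitrogen N9. N9 is doubly bonded to the methylene carbon C7. C5 is the middle carbon of the allene, doubly bonded to C1 on one side and to a terminal methylene on the other. In the ring, C7-C5 forms as a new bond, so four atoms, C1, C5, C7 and N9, make up a ring. C1-C5 drops to a single bond. C1-N9 rises to a double bond. C7-N9 drops to a single bond. The outer double bond of the allene stays and ends up as a methylene group outside the ring.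

Now the reasoning from the structures alone. The forecaster reasoned that this is a ring closure of a four-electron chain in which the two ends rotate as they approach. It reasoned that the barrier of such a closure should be intrinsically high because the four atoms must pucker while overlap is still poor. The forecaster thought that the allene carbon would bend more willingly than an ordinary terminal carbon, and that this would trim the barrier somewhat. The forecaster argued that the small ring would be costly to make and that this would push the barrier back up. From the same cost it expected a product hardly better in energy than the open chain. A transition state that looks like the product was therefore expected, with the forming bond already fairly short.

Then the calculation, beginning with geometry. At the saddle point the reacting atoms form a ring of four, and the calculation gives a single imaginary frequency of 695i cm-1. As for the course of the reaction, the path runs in one stage. The calculation gives C7-C5 measuring 2.11 Å at the transition state, against C7-C5 measuring 1.53 Å at the product end of the path. On that distance at the saddle point: the blind forecast of 2.08 Å for C7-C5 at the transition state is 0.03 Å shorter than the calculated value and counts as a hit.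

How far have the bonds come at that point? A word on definitions is needed here: bond orders are Wiberg bond orders in the IAO basis and charges are IAO charges, at B3LYP-D3(BJ)/def2-SVP. The calculation gives a C7-C5 bond order of 0.53 at the transition state, and C7-C5 has made 50% of its change in bond order. The three ring bonds that were there from the start show a C1-C5 bond order of 1.36, a C1-N9 bond order of 1.44 and a C7-N9 bond order of 1.42. The charges at the two ends of the new bond can be followed as well. For C5 the calculation gives a charge of 0.00 e on C5 at the reactant end of the path and a charge of -0.05 e on C5 at the transition state. For C7 it gives a charge of -0.09 e on C7 at the reactant end of the path and a charge of -0.11 e on C7 at the transition state. On the position of the saddle point along the path: the blind forecast that the transition state would be late does not hold: the transition state is central.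

Now the energies, and with them your question of how high. The convention comes once: what follows is electronic energy at M06-2X/def2-TZVP on geometries from B3LYP-D3(BJ)/def2-SVP in the gas phase wherever nothing else is named, with each barrier counted from the minimum at the reactant end of the path. For the whole step the calculation gives a -8.7 kcal/mol reaction energy in electronic energy between the minima at the two ends of the path at M06-2X/def2-TZVP//B3LYP-D3(BJ)/def2-SVP in the gas phase. At this level the product lies further below the open chain than the forecaster expected. For the climb, two other methods can be set beside the main one. One of them gives a barrier of 30.5 kcal/mol in electronic energy above the minimum at the reactant end of the path at B3LYP-D3(BJ)/def2-SVP in the gas phase. The other gives a barrier of 30.4 kcal/mol in electronic energy above the minimum at the reactant end of the path at ωB97M-V/def2-TZVP//B3LYP-D3(BJ)/def2-SVP in the gas phase. The main method gives a barrier of 32.1 kcal/mol in electronic energy above the minimum at the reactant end of the path at M06-2X/def2-TZVP//B3LYP-D3(BJ)/def2-SVP in the gas phase. On the barrier: the blind forecast of 33.0 kcal/mol for the barrier in electronic energy above the minimum at the reactant end of the path at M06-2X/def2-TZVP//B3LYP-D3(BJ)/def2-SVP in the gas phase lies 0.9 kcal/mol over the calculated value and counts as a hit.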